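`C/[N:7]=[CH:3]/[O:4][CH:1]=O>>C[N:7]([CH:3]=[O:4])[CH:1]=O`

`C/[N:7]=[CH:3]/[O:4][C:1](=O)c1cccc([N+](=O)[O-])c1>>C[N:7]([CH:3]=[O:4])[C:1](=O)c1cccc([N+](=O)[O-])c1`

One class holds both reactions shown: taken from left to right as drawn, either one is a Mumm rearrangement.

The hydrogen member and the 3-nitrophenyl member differ in one group, the one on C1: a hydrogen atom in the hydrogen member, a 3-nitrophenyl ring in the 3-nitrophenyl member. On the left-hand side of each reaction stands a molecule in which O4 links two carbons, C1 and C3. C1 carries a doubly bonded oxygen and the varied group; C3 carries one hydrogen and a double bond to N7, and N7 carries a methyl group. On the right-hand side stands a molecule in which N7 bears three carbon groups: the methyl group, C3 and C1. C3 and C1 each carry a doubly bonded oxygen there, and on C3 that oxygen is O4. In both reactions the right-hand side has the bond N7-C1, which the left-hand side lacks, and the bond O4-C1 is gone. C3-O4 rises to a double bond, and C3-N7 drops to a single bond. The varied group is bonded directly to C1 on both sides, so it sits on an atom whose bonds change. In the 3-nitrophenyl member the nitro group stands on the ring meta to the carbon attached to C1, away from the atoms whose bonds change.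

The level B3LYP-D3(BJ)/def2-SVP and the gas phase are common to the four reaction energies; neither kind of energy has structures of its own: structures and harmonic frequencies are those of B3LYP-D3(BJ)/def2-SVP; both reaction energies are defined alike: the difference between the reactant and the product, each at its lowest located minimum, with the left-hand side subtracted; lower means more negative or less positive, and a lower member is named only where the two differ by more than 1.0 kcal/mol; the conditions behind a free energy are an ideal gas at 1 atm for each molecule, and 298.15 K.

In electronic energy, -23.0 kcal/mol is computed as the reaction energy of the hydrogen member, -18.1 kcal/mol as that of the 3-nitrophenyl member; the two differ by 4.9 kcal/mol, with the hydrogen member the lower.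

The hydrogen member's reaction energy in free energy amounts to -22.0 kcal/mol, the 3-nitrophenyl member's to -16.4 kcal/mol: the hydrogen member is lower in reaction energy by 5.6 kcal/mol.

Subtracting the hydrogen member's reaction energy from the 3-nitrophenyl member's gives the energy of a formal exchange: the 3-nitrophenyl member's reaction forwards, the hydrogen member's backwards.

Between electronic energy and free energy the shifts in reaction energy are +1.0 kcal/mol for the hydrogen member, +1.7 kcal/mol for the 3-nitrophenyl member; with its sign, the difference is +4.9 kcal/mol before and +5.6 kcal/mol after the change, 0.7 kcal/mol apart.

In this class, where 136 pairs of 109 reactions are counted, 0.6 kcal/mol is the median size of a difference's change, 1.6 kcal/mol that of a reaction energy's shift; in eight pairs out of ten the change is 1.0 kcal/mol or less; a lower member can be named in electronic energy in 96 pairs: in free energy the same member is lower in 91, the other in none, and the call is too close in 5; that count includes this pair.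

If a further pair from the class is to be judged, the difference in free energy can be put equal to the one in electronic energy, a rule that is off by 1.0 kcal/mol or less eight times out of ten; the ranking is kept in 91 of 96 ranked pairs; one reaction energy alone shifts by 1.6 kcal/mol in the median, at least double the 0.6 kcal/mol of a difference; the counts compare one setting with the other and give no verdict on the harmonic treatment.

The rule, applied to this pair, misses by 0.7 kcal/mol, within the 1.0 kcal/mol allowed; in electronic energy as in free energy, the lower reaction energy belongs to the hydrogen member.

How often such an estimate holds was counted on some computed cases of the class; for further cases it may hold less often.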